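Which bonds between the named atoms are made and lost when methanol and the imine react as drawn, and what does each reacting atom carry on the two sides?

On the reactant side, `[CH3:4][OH:9]` is methanol: C4 carries H4, two further hydrogens and the hydroxyl oxygen O9, and O9 carries H9. The imine `COC(=O)c1ccc(/[CH:5]=[N:6]/C)cc1` has its reacting carbon C5 joined by a double bond to the reacting nitrogen N6. C5 also carries one hydrogen and a benzene ring, and N6 carries a methyl group. A methyl ester group stands on the ring carbon opposite the one bonded to C5. On the product side stand formaldehyde, `[CH2:4]=[O:9]`, and the amine `COC(=O)c1ccc([CH2:5][NH:6]C)cc1`.

The step drawn here, read from left to right, is an uncatalysed transfer of two hydrogens from an alcohol to an imine.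

H4 passes from C4 to C5: the H4-C4 bond breaks and the H4-C5 bond forms. H9 passes from O9 to N6: the O9-H9 bond breaks and the H9-N6 bond forms. C4-O9 rises to a double bond, and C5-N6 drops to a single bond. In formaldehyde, C4 carries two hydrogens and O9 carries none. In the amine, C5 is a methylene carbon bearing the former H4, its original hydrogen and the ring, while N6 bears the former H9, the methyl group and C5.

Each reaction energy is taken between the separate, relaxed molecules of the two sides; electronic energies in the gas phase are used throughout; one set of geometries, optimised at B3LYP-D3(BJ)/def2-SVP, serves both levels. From M06-2X/def2-TZVP to ωB97M-V/def2-TZVP this step's reaction energy goes from 4.4 kcal/mol to 2.8 kcal/mol; that is a shift of -1.6 kcal/mol. Among the 168 steps counted for this class, the median shift is -1.2 kcal/mol, with eight of ten between -1.6 kcal/mol and -0.9 kcal/mol; among those counted, this step lies at the lower end of that span. With a further step of this class in hand, its reaction energy at M06-2X/def2-TZVP less 1.2 kcal/mol stands for the one at ωB97M-V/def2-TZVP, give or take 0.4 kcal/mol, that span's farthest reach from its median; what the margin covers is the shift's spread among the counted steps, not the error of either level. Worked on this step, 4.4 kcal/mol less 1.2 kcal/mol makes 3.2 kcal/mol; at ωB97M-V/def2-TZVP the calculation gives 2.8 kcal/mol; 0.4 kcal/mol apart, inside the margin.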